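As drawn, `C/[CH:9]=[C:4](/O)[C:2](=[O:3])[NH:7]O` carries its reacting atoms in one short chain. C9 is an alkene carbon that bears a methyl group and a hydrogen. Its partner in the double bond, C4, bears a hydroxy group and is joined to the carbonyl carbon C2. C2 holds O3 and the nitrogen N7, and N7 in turn bears a hydrogen and a hydroxy group. The product `C[CH:9]([C:4](O)=[C:2]=[O:3])[NH:7]O` has the nitrogen at the other end of the chain. N7-C9 forms and N7-C2 breaks. C4-C9 drops to a single bond, and C2-C4 rises to a double bond, so that C2 ends as the middle atom of a cumulated unit with O3. No hydrogen changes its place. N7, C2, C4 and C9 make up a ring of four atoms at the transition state.

From these structures the forecaster expected a demanding shift. The forecaster reasoned that a four-membered arrangement gives poor overlap for making one bond and breaking another at once. It reasoned further that the conjugation of the amide would have to be given up while a high-energy cumulated group is built. The hydroxy group on C4 and the lone pair on N7 were expected to help, though the forecaster judged that they would not make good the loss. The forecaster thought the product less stable than the reactant, and it reasoned that the saddle should therefore lie toward the product side. The forecaster argued that loosening the bond from N7 to C2 would free the nitrogen to swing over, so that the breaking should run before the making. It pictured one continuous motion through one saddle, and it expected no separation of the events.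

Two conventions come before the path: charges are IAO charges and bond orders are Wiberg bond orders in the IAO basis, and energies are given in electronic energy at B3LYP-D3(BJ)/def2-SVP in the gas phase, unless something else is named, and a barrier is counted from the minimum at the reactant end of the path.

The question of height comes next. The calculation gives a barrier of 59.5 kcal/mol in electronic energy above the minimum at the reactant end of the path at B3LYP-D3(BJ)/def2-SVP in the gas phase. Beside it stands a barrier of 59.5 kcal/mol in electronic energy above the minimum at the reactant end of the path at ωB97M-V/def2-TZVP//B3LYP-D3(BJ)/def2-SVP in the gas phase. On the height, the blind forecast of 47.0 kcal/mol for the barrier in electronic energy above the minimum at the reactant end of the path at B3LYP-D3(BJ)/def2-SVP in the gas phase came out 12.5 kcal/mol too low.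

Where on the path does this maximum sit? According to the calculation, the transition state lies at 32% of the stretch of the path in which the bonds change. On its position, the blind forecast that the transition state would be late does not hold: judged by how far the bond changes have come, the transition state is central.

Past the saddle, the thing to look at is the pair of bonds that N7 holds to the two ends of the chain. The calculation finds that at 50% of the stretch of the path in which the bonds change the electronic energy at B3LYP-D3(BJ)/def2-SVP in the gas phase is 47.6 kcal/mol above the minimum at the reactant end of the path, with N7-C9 at 1.55 Å (bond order 0.88), N7-C2 at 1.60 Å (0.68).

What remains to be followed from there is the link between the nitrogen and the carbonyl carbon, down to the product end of the stretch. The calculation finds that at 99% of that stretch the energy is 38.9 kcal/mol, with N7-C9 at 1.49 Å (bond order 0.96), N7-C2 at 2.33 Å (0.11).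

Which of the two bonds at nitrogen moves when? In the calculation, N7-C9 reaches half of its change at 32% of the stretch of the path in which the bonds change, and N7-C2 reaches half of its change at 56% of that stretch. On the sequence: the blind forecast that N7-C2 would change before N7-C9 along the path does not hold: along the path N7-C9 changes before N7-C2.

On the shape of the path as a whole, the forecast that the path would run in one stage does not hold: the path runs in two stages through a single transition state, with no minimum between them.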